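Which bonds have to be made and which broken in `CC(C)(C)[C:6]1=[C:10](F)[C:4](=[O:1])[C:5](=[O:7])[O:9]1>>CC(C)(C)[C:6]([C:10](F)=[C:4]=[O:1])=[O:9].[C-:5]#[O+:7]`?

The step drawn here, read from left to right, is a loss of carbon monoxide from a furan-2,3-dione to an alpha-oxoketene.

Two bonds break, O9-C5 and C5-C4, and both belong to one carbon, C5. No bond forms between atoms that stand apart on the reactant side: what is new on the product side are multiple bonds between atoms already joined.

What stands on the reactant side? One molecule, a ring of five atoms holding two neighbouring carbonyl groups and one carbon-carbon double bond. Within it, C5 is bonded to the ring oxygen O9, to the carbonyl carbon C4 and to its own carbonyl oxygen O7.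

What stands on the product side? Two molecules. One is carbon monoxide, made up of C5 and O7 alone, and C5-O7 rises to a triple bond. The other is an open chain, the alpha-oxoketene, which holds every remaining atom.

How are the bonds of that chain drawn? O9-C6 rises to a double bond, and C6 is now a ketone carbon. C10-C6 drops to a single bond. C4-C10 rises to a double bond, and C4 is now the central carbon of the ketene, with double bonds to C10 and O1.

What sits at the reacting atoms? C6 bears a tert-butyl group, and C10 bears a fluorine atom.

A single level serves throughout, B3LYP-D3(BJ)/def2-SVP in the gas phase, for geometries and harmonic frequencies too; in this class one molecule becomes two; both reaction energies are differences between the separate, relaxed molecules of the two sides, product side less reactant side.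

This step's reaction energy is 28.6 kcal/mol in electronic energy and 24.3 kcal/mol with zero-point energy: a correction of -4.3 kcal/mol.

The correction is a change in zero-point energy, the energy that every vibration keeps even at absolute zero: two molecules made from one have fewer vibrations together than the one had.

Over all 8,144 computed steps in which one molecule becomes two, whatever their class, none larger than 24 non-hydrogen atoms, the corrections centre on a median of -3.8 kcal/mol, with four in five between -5.0 kcal/mol and -2.4 kcal/mol; so a step of no known class is estimated by its electronic reaction energy less 3.8 kcal/mol, with 1.4 kcal/mol as the margin.

For the 350 steps counted in this class alone the correction has a median of -4.3 kcal/mol and spans -4.5 kcal/mol to -3.9 kcal/mol in four cases of five; this step lies inside that range.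

Knowing the class sharpens the estimate: take 4.3 kcal/mol off the electronic reaction energy of a further step to reach the one with zero-point energy, margin 0.4 kcal/mol (how far that range reaches from its median); it is the correction's spread that the margin measures: how accurate the reaction energy is at this level is another matter.

On this step, by the count of molecules alone, 28.6 kcal/mol less 3.8 kcal/mol gives 24.8 kcal/mol, 0.5 kcal/mol from the computed 24.3 kcal/mol: inside the count's margin of 1.4 kcal/mol.

With the class's median, 28.6 kcal/mol less 4.3 kcal/mol, the estimate for this step, 24.3 kcal/mol, meets the computed value to the tenth; the nearer estimate is the class's.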